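Question: which bonds have to be made and broken between the labelled atoms of `C[N-:6][N+:7]#[C:8]C(F)(F)F.COC(=O)[CH:1]=[CH2:4]>>COC(=O)[C@H:1]1[N:6](C)[N:7]=[C:8](C(F)(F)F)[CH2:4]1`, and what reaction energy does the step have?

The step drawn here, read from left to right, is a 1,3-dipolar cycloaddition of a nitrile imine to an alkene.

The bonds to be made are C8-C4 and N6-C1, and no pair of atoms bonded on the reactant side stands unbonded on the product side. The nitrile imine `C[N-:6][N+:7]#[C:8]C(F)(F)F` has a chain of three atoms, N6, N7 and C8: N6 carries a methyl group and a formal negative charge, N7 carries a formal positive charge, and C8, joined to N7 by a triple bond, carries a trifluoromethyl group. The alkene `COC(=O)[CH:1]=[CH2:4]` has its double bond between C1 and C4; C1 carries the methyl ester group and one hydrogen, and C4 is a methylene end. The two molecules become the single molecule `COC(=O)[C@H:1]1[N:6](C)[N:7]=[C:8](C(F)(F)F)[CH2:4]1`. C8-C4 joins the carbon with the trifluoromethyl group to the methylene end, and N6-C1 joins the methylated nitrogen to the carbon with the ester group. C8-N7 is a double bond on the product side, and C4-C1 drops to a single bond. The formal charges on N6 and N7 are gone. The new ring has five atoms, and C1 is a stereocentre, drawn in one configuration.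

The geometries, the harmonic frequencies and the energies all come from one level, B3LYP-D3(BJ)/def2-SVP in the gas phase; both reaction energies are taken between the separate, relaxed molecules of the two sides, the reactant side's energy being taken off the product side's; throughout this class two molecules become one. A correction of +4.7 kcal/mol leads from this step's reaction energy of -68.5 kcal/mol in electronic energy to -63.8 kcal/mol with zero-point energy. Every vibration keeps some energy even at absolute zero, its zero-point energy; where two molecules join, part of their translation and rotation turns into new vibrations, which add to the product side's zero-point energy. For the 22,029 computed steps of whatever class in which two molecules become one, the largest with 28 non-hydrogen atoms, the median correction is +4.5 kcal/mol, four in five from +3.4 kcal/mol to +5.6 kcal/mol; so a step of no known class is estimated by its electronic reaction energy plus 4.5 kcal/mol, with 1.1 kcal/mol as the margin. That count is mostly of cycloadditions, though, and a whole class of any kind can lie outside its margin. Within the class, over 324 counted steps, the correction has its median at +5.7 kcal/mol; +4.5 kcal/mol to +6.3 kcal/mol holds four of five; this step lies inside that range. The reaction energy with zero-point energy of a further step of this class is estimated by its electronic reaction energy plus 5.7 kcal/mol, the margin being 1.2 kcal/mol, that range's farthest reach from its median; it is the correction's spread that the margin measures: how accurate the reaction energy is at this level is another matter. Worked on this step, the rule by the count of molecules gives -64.0 kcal/mol; computed: -63.8 kcal/mol; 0.2 kcal/mol apart, inside the count's margin of 1.1 kcal/mol. With the class known, -68.5 kcal/mol plus 5.7 kcal/mol comes to -62.8 kcal/mol, which leaves 1.0 kcal/mol to the computed -63.8 kcal/mol, inside the class's margin of 1.2 kcal/mol; of the two the rule by the count of molecules lands nearer.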